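`CC(=O)O/[CH:2]=[CH:1]/[O:9][CH2:8][C:6]#[CH:4]>>CC(=O)O[C@H:2]([CH:4]=[C:6]=[CH2:8])[CH:1]=[O:9]`

`CCOC(=O)/[CH:2]=[CH:1]/[O:9][CH2:8][C:6]#[CH:4]>>CCOC(=O)[C@H:2]([CH:4]=[C:6]=[CH2:8])[CH:1]=[O:9]`

As drawn, from left to right, either reaction is a propargyl Claisen-type [3,3]-sigmatropic rearrangement to an allene.

The single change between the two structures is the group on C2: the acetoxy member carries an acetoxy group, joined to C2 through its ester oxygen, and the ethoxycarbonyl member carries an ethoxycarbonyl group, joined to C2 through its carbonyl carbon. The rest of the two reactants is identical. C2 is double-bonded to C1, C1 carries O9, and O9 carries a propargyl unit, in which the methylene carbon C8 is bound to C6 and C6 is triple-bonded to the terminal carbon C4. In both reactions the chain C2, C1, O9, C8, C6, C4 is six atoms long, and its two ends become joined: C2-C4 forms and O9-C8 breaks. In the same step C1-O9 rises to a double bond, C8-C6 rises to a double bond, C2-C1 drops to a single bond and C6-C4 drops to a double bond. The changed group thus stands directly on a reacting atom, one that gains a bond. Both products are aldehydes with C1 and O9 as the formyl group; C2 bears one hydrogen, that formyl group, the changed group and the allene C4, C6, C8.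

The energies at both levels rest on the geometries optimised at B3LYP-D3(BJ)/def2-SVP; the numbers compared are electronic energies in the gas phase; a barrier means, for both members, the height above the reactant at its lowest located minimum; gaps of 1.0 kcal/mol or less are left uncalled. The barriers at B3LYP-D3(BJ)/def2-SVP are 25.1 kcal/mol for the acetoxy member and 30.2 kcal/mol for the ethoxycarbonyl member: the acetoxy member has the lower one, by 5.1 kcal/mol. For the acetoxy member the barrier at B3LYP-D3(BJ)/def2-TZVP is 23.6 kcal/mol, for the ethoxycarbonyl member it is 29.0 kcal/mol; between the two lies a gap of 5.4 kcal/mol, the acetoxy member being the lower. The change from B3LYP-D3(BJ)/def2-SVP to B3LYP-D3(BJ)/def2-TZVP moves the acetoxy member's barrier by -1.5 kcal/mol and the ethoxycarbonyl member's by -1.2 kcal/mol; taken as the ethoxycarbonyl member's barrier less the acetoxy member's, the gap is +5.1 kcal/mol at B3LYP-D3(BJ)/def2-SVP and +5.4 kcal/mol at B3LYP-D3(BJ)/def2-TZVP, a move of 0.3 kcal/mol. Over 79 counted pairs, made of 54 reactions of this class, a single barrier moves by a median of 1.2 kcal/mol, the gap of a pair by a median of 0.3 kcal/mol, signs left aside; eight of ten gaps keep within 0.4 kcal/mol; counted over the 64 pairs whose gap is called at B3LYP-D3(BJ)/def2-SVP: the same order at B3LYP-D3(BJ)/def2-TZVP in 64, the other order in none, too close to call in none; the count holds this pair too. Turning to a further pair of the class, take the gap at B3LYP-D3(BJ)/def2-SVP as the estimate of the gap at B3LYP-D3(BJ)/def2-TZVP, usually to within 0.4 kcal/mol; a barrier by itself moves by 1.2 kcal/mol in the median, at least twice as far as a gap (0.3 kcal/mol); how true either level is lies outside these numbers. The gap of this pair moves by 0.3 kcal/mol, which lies within the 0.4 kcal/mol of eight in ten; and the order stands: the lower barrier is the acetoxy member's at B3LYP-D3(BJ)/def2-SVP and at B3LYP-D3(BJ)/def2-TZVP.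

How often such an estimate holds was counted on some computed cases of the class; for further cases it may hold less often.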